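`CC(C)/[N:3]=[CH:6]/[O:4][C:7](C)=O>>CC(C)[N:3]([C:7](C)=O)[CH:6]=[O:4]`

`C[C:7](=O)[O:4]/[CH:6]=[N:3]/c1ccoc1>>C[C:7](=O)[N:3](c1ccoc1)[CH:6]=[O:4]`

The two reactions shown share their class: either one, taken from left to right as drawn, is a Mumm rearrangement.

The isopropyl member and the 3-furyl member have the same labelled chain of atoms and one molecule on each side of the arrow. On the left-hand side, N3 is double-bonded to C6, and C6 carries O4, the ester oxygen of an acetyl group whose carbonyl carbon is C7. On the right-hand side stands an isomer in which N3 carries three carbons: that of the group that varies, C7 of an acetyl group, and C6 of a formyl group, with O4 as the formyl oxygen. In both reactions the right-hand side has the new bond N3-C7, and O4-C7 is lost. C6-N3 drops to a single bond, and C6-O4 rises to a double bond. The one group that is changed is the substituent on N3: an isopropyl group in the isopropyl member, joined through its central carbon, and a furan ring in the 3-furyl member, joined through a ring carbon. That ring has five atoms, and one ring carbon stands between the joining carbon and the ring oxygen. On both sides of each member the group stands directly on N3, an atom whose bonds change.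

Either member's reaction energy is a difference between the reactant and the product, each at its lowest located minimum: right-hand side less left-hand side; reaction energies are ranked with their signs, the more negative being the lower, and not ranked at 1.0 kcal/mol or less apart; the same structures, optimised at B3LYP-D3(BJ)/def2-SVP, are used for both kinds of energy, and the harmonic frequencies come from that level; only the kind of energy changes; level and medium stay B3LYP-D3(BJ)/def2-SVP and the gas phase; in the free energies the temperature is 298.15 K and each molecule is an ideal gas at 1 atm.

In electronic energy the isopropyl member shows a reaction energy of -16.6 kcal/mol, the 3-furyl member one of -16.8 kcal/mol, 0.2 kcal/mol from each other: no lower member is named.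

For the reaction energy in free energy the calculation returns -14.5 kcal/mol for the isopropyl member and -16.1 kcal/mol for the 3-furyl member: a difference of 1.6 kcal/mol, and the 3-furyl member lies lower.

Subtracting the isopropyl member's reaction energy from the 3-furyl member's gives the energy of a formal exchange: the 3-furyl member's reaction forwards, the isopropyl member's backwards.

The isopropyl member's reaction energy shifts by +2.1 kcal/mol between electronic energy and free energy; the 3-furyl member's shifts by +0.7 kcal/mol: the difference goes from -0.2 kcal/mol to -1.6 kcal/mol, a change of 1.4 kcal/mol.

Within the class (136 counted pairs from 109 reactions), this change of the kind of energy shifts a reaction energy by 1.6 kcal/mol and the difference within a pair by 0.6 kcal/mol, median sizes; in eight pairs out of ten the difference changes by at most 1.0 kcal/mol; ranking is possible in electronic energy for 96 pairs: in free energy the ranking comes out the same in 91, opposite in none, too close to call in 5; this pair is one of the pairs counted for the class.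

Looking ahead to the next pair of this class, take the difference in free energy to be its value in electronic energy: within 1.0 kcal/mol of that value eight times out of ten; the lower member stays the lower in 91 of 96 pairs that can be ranked; single reaction energies are shifted at least twice as much, 1.6 kcal/mol against 0.6 kcal/mol in the median; the 1.0 kcal/mol reflects how the differences scatter, not how accurate the harmonic treatment is.

This pair's own difference changes by 1.4 kcal/mol between the two settings, outside the rule's 1.0 kcal/mol; no ranking can be given in electronic energy; in free energy the 3-furyl member is the lower.

How often such an estimate holds was counted on some computed cases of the class; for further cases it may hold less often.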